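How far along its path does the saddle point of `Fc1ccccc1[C@@H:3]1[CH:2]=[CH:8][CH2:9]1>>Fc1ccccc1/[CH:3]=[CH:2]/[CH:8]=[CH2:9]` lie, and does this step go with the others of its class?

Start with the bonds that have to change. C3-C9 breaks. C3-C2 rises to a double bond. C8-C9 rises to a double bond. C2-C8 drops to a single bond. No pair of atoms that stands apart in the reactant ends up bonded in the product, so every change here is either a break or a change of bond order.

Now put the molecules beside those bonds. The reactant is `Fc1ccccc1[C@@H:3]1[CH:2]=[CH:8][CH2:9]1` and the product is `Fc1ccccc1/[CH:3]=[CH:2]/[CH:8]=[CH2:9]`. As drawn, from left to right, this step is an electrocyclic ring opening of a cyclobutene.

In the reactant, C3, C2, C8 and C9 make up a ring of four carbons. C2 and C8 share the ring's double bond, and each of them carries one hydrogen. C9 is a methylene group, bonded to C8 and to C3. C3 is the one ring atom with a substituent: it carries a hydrogen and a phenyl ring, and it is the one stereocentre as drawn. That phenyl ring bears a fluorine in the ortho position, on the ring carbon next to the one joined to C3. So the group on C3 stands at one end of the bond that breaks, and the other end, C9, carries only hydrogens.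

In the product the same four carbons form an open chain, in the order C3, C2, C8, C9. C3 and C9 were bonded in the ring and are now the two ends of that chain, so the stereocentre at C3 is gone. C3 still holds the fluorophenyl group and one hydrogen, and C9 is a terminal methylene group. As drawn, the aryl group on C3 and the rest of the chain on C2 stand trans across the C3-C2 double bond. None of the bonds of the aryl group is among those that change.

At the saddle point, then, what has become of C3-C9, and where does that place this step among its like?

At B3LYP-D3(BJ)/def2-SVP in the gas phase: electronic energies, counted from the minimum at the reactant end of the path; a bond's progress is the share made of its change in Wiberg bond order between the path's two ends. 27.4 kcal/mol up to the saddle point, -13.3 kcal/mol from end to end of the path. At the saddle point C3-C9 measures 2.15 Å (bond order 0.57). At the saddle point the breaking bond has come 45% of its way; its class, 210 steps computed alike, has a median of 45%, with eight of ten from 41% to 49%: this step lies inside that span. Halved at the median of their reaction energies, -9.5 kcal/mol, these steps show a median of 46% at the saddle points of the more downhill half and of 43% in the other half: 3 points apart, the more downhill half the further along, but step by step no tie bears it out (a correlation of +0.08 between reaction energy and progress): in this class the two halves do not part clearly; this step is of the more downhill half. Three classes, computed alike and ordered by their median reaction energies, each with that median and, behind it, the median of how far the bonds have come at its saddle points: a retro-Diels-Alder loss of dinitrogen from a 3,6-dihydropyridazine to a diene, 274 steps: -31.5 kcal/mol, 38%; a retro-Diels-Alder loss of an alkene from a bicyclooctadiene to an arene, 43 steps: -10.3 kcal/mol, 50%; this step's class, 210 steps: -9.5 kcal/mol, 45%. On a next step of this step's class allow for 4 points to either side of the class's median: eight of ten or more of its steps lie within that.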